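In `C[N+:7](C)([CH2:9][CH3:8])[CH-:1]c1ccoc1>>[CH2:8]=[CH2:9].C[N:7](C)[CH2:1]c1ccoc1`, the bond to be made is H8-C1 and the bonds to be broken are H8-C8 and C9-N7. As drawn, from left to right, this step is an alpha',beta elimination of a free ammonium ylide over five centres, the ylide carbon taking the beta hydrogen, giving an alkene and a tertiary amine.

The reactant, `[CH3:8][CH2:9][N+:7](C)(C)[CH-:1]c1ccoc1`, is one molecule with a formal positive charge on N7 and a formal negative charge on C1. N7 carries four carbon substituents: two methyl groups, C1 and C9. C9 is the methylene end of an ethyl group whose methyl end is C8, and H8 is one of the three hydrogens on C8. C1 carries one hydrogen and a furan ring, joined at the ring carbon that lies two bonds from the ring oxygen. The furan ring has five members, four carbons and one oxygen.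

The product side holds two molecules. The first, `[CH2:8]=[CH2:9]`, is ethene, built from C8 and C9 with two hydrogens on each; C8-C9 rises to a double bond. The second, `C[N:7](C)[CH2:1]c1ccoc1`, is the amine. Its N7 carries three carbon substituents, the two methyl groups and C1, and no formal charge. C1 is here a methylene carbon between N7 and the furan ring, with the former H8 as its second hydrogen and no formal charge.

Electronic energies in the gas phase are used throughout; one set of geometries, optimised at B3LYP-D3(BJ)/def2-SVP, serves both levels; by reaction energy is meant the difference between the separate, relaxed molecules of the two sides. At B3LYP/def2-SVP this step's reaction energy is -37.0 kcal/mol; at B3LYP-D3(BJ)/def2-SVP it is -29.1 kcal/mol: a shift of +7.9 kcal/mol. Over 34 counted steps of this class, the median shift is +7.7 kcal/mol, with eight of ten between +6.8 kcal/mol and +7.9 kcal/mol; among those counted, this step lies at the upper end of that span. For a further step of this class, its reaction energy at B3LYP/def2-SVP plus 7.7 kcal/mol stands for the one at B3LYP-D3(BJ)/def2-SVP, allowing 0.9 kcal/mol, as far as that span reaches from the median; what the margin covers is the shift's spread among the counted steps, not the error of either level. For this step the rule yields -37.0 kcal/mol plus 7.7 kcal/mol, that is -29.3 kcal/mol; the calculation at B3LYP-D3(BJ)/def2-SVP has -29.1 kcal/mol, a gap of 0.2 kcal/mol, inside the margin.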